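`CC[C:1]1=[CH:2][S:8][C:5](C)(C)[CH:3]=[CH:6]1>>CC/[C:1]([CH:2]=[S:8])=[CH:6]/[CH:3]=[C:5](C)C`

`C[C:5]1(C)[CH:3]=[CH:6][C:1](c2ccccn2)=[CH:2][S:8]1>>C[C:5](C)=[CH:3]/[CH:6]=[C:1](/c1ccccn1)[CH:2]=[S:8]`

Taken from left to right as drawn, the one reaction is a six-electron ring opening of a 2H-thiopyran, in which the bond from sulfur to the saturated ring carbon breaks, to an open-chain thiocarbonyl compound with a cis middle double bond and so is the other.

One group separates the two structures: the ethyl member carries an ethyl group where the 2-pyridyl member carries a 2-pyridyl ring, bound through the carbon next to the ring nitrogen. On the left-hand side of each reaction stands a six-membered ring of five carbons and one sulfur, with two methyl groups on its saturated carbon. In the labels, that saturated carbon is C5, and S8 sits between C5 and C2. On the right-hand side of each reaction stands an open chain, with its atoms in the order S8, C2, C1, C6, C3, C5. In both members the S8-C5 bond is lost. S8-C2 rises to a double bond, C5-C3 rises to a double bond and C6-C1 rises to a double bond. C3-C6 drops to a single bond and C1-C2 drops to a single bond. The changed group stands on C1 on each side, directly on an atom whose bonds change. On each side, C1 lies two bonds from S8 through C2, and three bonds from C5 through C6 and C3.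

The four reaction energies are electronic energies, computed at B3LYP-D3(BJ)/def2-SVP; a reaction energy is, for both members, the difference between the reactant and the product, each at its lowest located minimum, left-hand side subtracted from right-hand side; the four numbers rest on the structures optimised in the gas phase; reaction energies are ranked with their signs, the more negative being the lower, and not ranked at 1.0 kcal/mol or less apart.

The ethyl member has a reaction energy of 10.5 kcal/mol in the gas phase, the 2-pyridyl member one of 14.0 kcal/mol; the two differ by 3.5 kcal/mol, with the ethyl member the lower.

The ethyl member's reaction energy in a conductor-like polarizable continuum model of toluene amounts to 9.6 kcal/mol, the 2-pyridyl member's to 13.2 kcal/mol, so that the ethyl member lies 3.6 kcal/mol lower.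

Subtracting the ethyl member's reaction energy from the 2-pyridyl member's gives the energy of a formal exchange: the 2-pyridyl member's reaction forwards, the ethyl member's backwards.

The ethyl member's reaction energy shifts by -0.9 kcal/mol between the gas phase and the conductor-like model of toluene; the 2-pyridyl member's shifts by -0.8 kcal/mol; that takes the difference from +3.5 kcal/mol to +3.6 kcal/mol: a change of 0.1 kcal/mol.

In this class, where 222 pairs of 205 reactions are counted, 0.3 kcal/mol is the median size of a difference's change, 0.7 kcal/mol that of a reaction energy's shift; in eight pairs out of ten the change is 0.6 kcal/mol or less; ranking is possible in the gas phase for 181 pairs: in the conductor-like model of toluene the ranking comes out the same in 177, opposite in none, too close to call in 4; this pair was itself counted.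

For one more pair from the class, no correction is applied: the difference in the gas phase is taken over in the conductor-like model of toluene, and eight times out of ten that misses by 0.6 kcal/mol or less; of the 181 ranked pairs the ranking survives in 177; one reaction energy alone shifts by 0.7 kcal/mol in the median, at least double the 0.3 kcal/mol of a difference; the counts compare one setting with the other and give no verdict on the continuum model.

In this pair the difference changes by 0.1 kcal/mol, within the rule's 0.6 kcal/mol; the ranking is the same both times: the ethyl member lies lower in the gas phase and in the conductor-like model of toluene.

How often such an estimate holds was counted on some computed cases of the class; for further cases it may hold less often.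

On the same geometries the more reliable ωB97M-V/def2-TZVP gives gas-phase reaction energies of +17.5 kcal/mol for the ethyl member and +20.7 kcal/mol for the 2-pyridyl member.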